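What could the forecaster see, and what could it not? It had the structures, the bonds that change, the level and the medium; it had no number of the calculation. The step as drawn is `O(c1cc(ccc1)Br)c1ncccc1OCCC[c:2]1[c:5]([O:13][C:10](C)(C)[CH:8]=[CH2:12])[cH:9][n:4][cH:6][cH:3]1>>[C@H:9]1([CH2:12][CH:8]=[C:10](C)C)[N:4]=[CH:6][CH:3]=[C:2]([C:5]1=[O:13])CCCOc1c(nccc1)Oc1cccc(c1)Br`. The step is a Claisen shift of an allyl aryl ether.

What do the structures themselves settle? In the reactant O13 joins C5 of the pyridine ring to C10, and C10 bears two methyl groups and the vinyl group C12-C8. In the product C12-C9 is a new bond and C10-O13 is lost. O13-C5 turns into a double bond, C8-C10 becomes a double bond, and C12-C8 becomes single. The product ring holds a ketone at C5 and an imine at N4-C6. What cannot be read off is how high the climb is, or how long C12-C9 and C10-O13 are at the transition state.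

The forecaster reasoned that the barrier must pay for giving up the intact pyridine ring. It reasoned that the two methyl groups on C10 would weaken the carbon-oxygen bond and would stabilise the positive character developing at C10. It expected the substituted double bond at C8-C10 to help as well. The forecaster thought the electron-poor ring would make the oxygen a somewhat better leaving group. On the other side, it judged C9 less nucleophilic than a phenol ortho carbon. The forecaster concluded with one figure for the barrier. The forecaster expected C10-O13 to stretch well beyond its normal length because a tertiary centre would tolerate early cleavage. It expected the forming C12-C9 bond to stay long since a loose ion-pair-like system would delay bonding to the ring.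

Any check needs a calculation, and its terms come before its numbers. Behind both geometries and energies stands a neural network potential named OrbMol v2. Counting starts at the minimum at the start of the path, with gas-phase electronic energy, where nothing else is named.

How high, then, is the climb? The calculation arrives at a barrier that comes to 31.9 kcal/mol. The blind forecast of 31.0 kcal/mol for the barrier lies 0.9 kcal/mol under the calculated value. And how do the two sides of the step compare? This step carries an 8.2 kcal/mol reaction energy from start to end of the path. The barrier belongs to a single starting conformer.

What does the saddle point look like, bond by bond? The bond orders are Wiberg's, by GFN2-xTB. Around C5 the computation gives an O13-C5 bond order of 1.44 in the transition structure, a C5-C9 bond order of 1.18 and a C5-C2 bond order of 1.16. Around C8 the computed structure shows a C8-C10 bond order of 1.41 and a C12-C8 bond order of 1.49. At N4 come a C9-N4 bond order of 1.28 and an N4-C6 bond order of 1.56. Between C6 and C2 stand a C6-C3 bond order of 1.28 and a C3-C2 bond order of 1.56.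

Two bonds remain, and each needs a length. How far apart are C10 and O13? Here the structure shows a C10-O13 bond order of 0.24. For its length the calculation returns a C10-O13 separation of 1.47 Å at the path's reactant end and a C10-O13 distance of 2.17 Å in the transition state. The forecast of 2.35 Å for C10-O13 is 0.18 Å longer than the calculated value.

And the new bond? C12 and C9 share a C12-C9 bond order of 0.32. The optimised structures have C12-C9 at 1.56 Å at the product end and a C12-C9 distance of 2.18 Å in the transition structure. The guess of 2.50 Å for C12-C9 is 0.32 Å longer than the calculated value. The potential approximates ωB97M-V with def2-TZVPD. The energy of the saddle point was lowered by three tenths of a kcal/mol, a correction fitted to DFT on like steps.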